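`C[S@:6](=[O:5])[C@@H:8]1C(=O)CCC[CH2:2]1`

H2-O5 has to be made and H2-C2 and C8-S6 have to be broken in `C[S@:6](=[O:5])[C@@H:8]1C(=O)CCC[CH2:2]1>>C[S:6][OH:5].O=C1CCC[CH:2]=[CH:8]1`, and C2-C8 rises to a double bond and S6-O5 drops to a single bond in the same step. As drawn, from left to right, this step is a sulfoxide syn elimination. The reactant is a single molecule, a ring of six carbon atoms with one ketone carbon in it. C8 is the ring carbon directly bonded to that ketone carbon, and C8 also bears S6, one hydrogen and the ring neighbour C2. S6 carries a methyl group and the oxygen O5, drawn with a double bond, besides its bond to C8. C2 is a methylene carbon holding H2 and a second hydrogen, and its other ring neighbour is one of three unlabelled methylene carbons that lead round to the ketone carbon. Both S6 and C8 are drawn as stereocentres. The hydrogen that leaves carbon, H2, sits on C2, and the oxygen that receives it, O5, sits on S6. C2 and S6 are both attached to C8, so the reactant holds a connected chain from O5 through S6, C8 and C2 to H2. Two products leave the step. One is `C[S:6][OH:5]`, a small open molecule in which S6 keeps its methyl group and O5 now bears the former H2. The other is the ring `O=C1[CH:8]=[CH:2]CCC1`, with the new double bond between C2 and C8 directly next to the ketone carbon; C2 and C8 each now bear one hydrogen, and neither stereocentre of the reactant remains. The ketone and the three unlabelled methylene carbons are the same on both sides. Both barriers are electronic energies in the gas phase, counted from the reactant at its lowest located minimum, on geometries from B3LYP-D3(BJ)/def2-SVP. This step's barrier reads 18.2 kcal/mol at B3LYP-D3(BJ)/def2-SVP and 33.3 kcal/mol at ωB97M-V/def2-TZVP, a move by +15.1 kcal/mol. That move has a median of +12.1 kcal/mol in its class (48 steps computed alike) and runs from +10.3 kcal/mol to +13.9 kcal/mol in eight of ten: this step lies over the upper end of that span. Add the class's median to a barrier at B3LYP-D3(BJ)/def2-SVP: in eight of ten or more of these steps the sum lay within 1.8 kcal/mol of the barrier at ωB97M-V/def2-TZVP; on a next step of the class allow for as much. For this step the sum is 30.3 kcal/mol and the barrier at ωB97M-V/def2-TZVP 33.3 kcal/mol: 3.0 kcal/mol apart, outside the allowance; taken as it is, the barrier at B3LYP-D3(BJ)/def2-SVP misses that at ωB97M-V/def2-TZVP by 15.1 kcal/mol; this step is itself among the 48 steps counted.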